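In this case the forecaster could see the structures, the two bonds that change, the level and the medium; it could see no number of the calculation. The reaction as drawn is `C1[C@H]2N(C[C@H](C2)N1)c1cc([c:8]([Cl:1])nc1)OC.c1cc[n-:7]c1>>C1N[C@@H]2CN([C@H]1C2)c1cn[c:8](-[n:7]2cccc2)c(OC)c1.[Cl-:1]`. The change drawn is an attack of an anion at a halogen-bearing aromatic carbon. The substrate is built on a six-membered ring that holds one nitrogen. C8 bears Cl1 and lies between that ring nitrogen and the carbon with the methoxy group. The bicyclic amine is attached through one of its nitrogens at the ring position opposite C8. The pyrrolide bears its formal negative charge on N7. C8-N7 forms and C8-Cl1 breaks.

The forecaster reasoned that the ring nitrogen should activate C8 by taking up negative charge. The forecaster judged that the amino group would push electron density into the positions that must accept charge. The forecaster thought the methoxy group would repel the incoming anion. The forecaster judged the pyrrolide a soft and delocalised nucleophile. The two partners should bind strongly to each other, and the forecaster reasoned that part of this binding must be given up to reach C8. The forecaster concluded that this loss of binding and the deactivated ring would raise the barrier. For the transition state the forecaster pictured C8-N7 as moderately longer than the final bond. The forecaster expected C8-Cl1 to be clearly stretched from its usual length.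

OrbMol v2 (a neural network potential) supplied both energies and geometries. The zero is the partners' complex, with gas-phase electronic energy. For the step as drawn, the calculation gives a barrier that comes to 33.9 kcal/mol. The blind guess of 21.0 kcal/mol for the barrier ended up 12.9 kcal/mol too low. Next comes a reaction energy of -31.2 kcal/mol between the minima at either end, the products staying together as one complex. A single arrangement and conformer of the partners was followed, and a lower one may exist.

The geometry of the saddle point is the remaining question. Bond orders (Wiberg) and charges are those of GFN2-xTB. The two changing bonds carry a bond order of 0.49 for C8-N7 at the transition state and a bond order of 0.84 for C8-Cl1. For the bond to chlorine, the optimised structures give C8-Cl1 measuring 1.75 Å in the path's first minimum and a C8-Cl1 distance of 1.83 Å in the transition state. The guess of 2.15 Å for C8-Cl1 turned out 0.32 Å too long. The new bond to nitrogen comes with a C8-N7 distance of 1.42 Å at the path's end and a C8-N7 distance of 1.88 Å in the transition state. The forecast of 1.85 Å for C8-N7 turned out 0.03 Å too short. The potential approximates ωB97M-V with def2-TZVPD. To agree with DFT on like steps, the energy of the saddle point was lowered by three tenths of a kcal/mol.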